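The forecaster could see the structures and the bonds that change, and it saw no number of the calculation. The reaction as drawn is `Cc1ccc[n:6]c1.CC[C@H:9](C)[Cl:7]>>CC[C@@H:9](C)[n+:6]1cccc(C)c1.[Cl-:7]`. As drawn, from left to right, this step is a Menshutkin-type alkylation of an azine at nitrogen by an alkyl halide. Here partner A is `Cc1ccc[n:6]c1`, which bears N6, and partner B is `CC[C@H:9](C)[Cl:7]`, which bears Cl7 and C9. Partner A is a six-membered ring that holds one nitrogen. Its methyl group stands on a ring carbon, with one ring carbon between that position and N6. In partner B, C9 carries a hydrogen, a methyl group, an ethyl group and Cl7. N6-C9 forms and C9-Cl7 breaks. On the right N6 carries a formal positive charge and Cl7 stands alone as chloride.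

From these structures one would expect N6 to attack C9 from the side opposite Cl7. The forecaster judged the ring nitrogen a weakly basic nucleophile, and it expected the methyl and ethyl groups on C9 to stand in the way of that approach. The ring's methyl group was thought to add slightly to the nucleophilicity. Chloride was thought to be a moderate leaving group. The forecaster concluded that these features should push the barrier up.

The forecaster pictured both partial bonds stretched beyond their equilibrium values at the transition state. It expected N6-C9 to stay somewhat long next to the final single bond. The forecaster reasoned that strongly stabilised product ions should leave the transition state central.

What happens to the bond that breaks? The path starts from a C9-Cl7 distance of 1.87 Å at the reactant end of the path and reaches a C9-Cl7 distance of 2.47 Å at the transition state. The forecast of 2.40 Å for C9-Cl7 came out 0.07 Å too short, which counts as a hit.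

And the bond that forms? The new bond settles at an N6-C9 distance of 1.50 Å at the product end of the path. The transition state has an N6-C9 distance of 2.38 Å at the transition state. The forecast of 2.10 Å for N6-C9 came out 0.28 Å too short.

Charges are IAO charges and bond orders are Wiberg bond orders in the IAO basis, at B3LYP-D3(BJ)/ma-def2-SVP (with p functions on hydrogen). How far, then, has each bond come? The saddle point carries N6-C9 with a bond order of 0.21 at the transition state and C9-Cl7 with a bond order of 0.38. N6-C9 has made 23% of its change in bond order, and C9-Cl7 has made 58% of its change in bond order. On average the two forming and breaking bonds stand at 41% of their change in bond order. The two bonds show a synchronicity of 0.56 at the transition state. The blind forecast that the transition state would be central holds: the transition state is central.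

Which orbitals face each other across the two molecules? As for the frontier orbitals, the gap from the HOMO of partner A to the LUMO of partner B at B3LYP-D3(BJ)/ma-def2-SVP (with p functions on hydrogen), 7.3 eV, and the gap from the HOMO of partner B to the LUMO of partner A at B3LYP-D3(BJ)/ma-def2-SVP (with p functions on hydrogen), 7.1 eV, are about the same.

That leaves the energies. Unless something else is named, an energy here is an electronic energy at ωB97M-V/def2-TZVP on geometries from B3LYP-D3(BJ)/ma-def2-SVP (with p functions on hydrogen) in a conductor-like polarizable continuum model of acetonitrile, and a barrier is counted from the separated molecules; the geometries were optimised in that medium too. Between the two sides of the drawn reaction the calculation finds a reaction energy in electronic energy between the separate, relaxed molecules of the two sides at ωB97M-V/def2-TZVP//B3LYP-D3(BJ)/ma-def2-SVP (with p functions on hydrogen) in a conductor-like polarizable continuum model of acetonitrile that comes to -13.0 kcal/mol.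

What does the transition state cost each partner? The 0.2 kcal/mol of electronic energy to distort partner A, the 19.7 kcal/mol of electronic energy to distort partner B and the electronic interaction energy of -8.5 kcal/mol between them add up to the barrier of 11.4 kcal/mol in electronic energy above the separated molecules at B3LYP-D3(BJ)/ma-def2-SVP (with p functions on hydrogen) in a conductor-like polarizable continuum model of acetonitrile. For the climb itself, the computed value is a barrier of 19.4 kcal/mol in electronic energy above the separated molecules at ωB97M-V/def2-TZVP//B3LYP-D3(BJ)/ma-def2-SVP (with p functions on hydrogen) in a conductor-like polarizable continuum model of acetonitrile. The blind forecast of 27.0 kcal/mol for the barrier in electronic energy above the separated molecules at ωB97M-V/def2-TZVP//B3LYP-D3(BJ)/ma-def2-SVP (with p functions on hydrogen) in a conductor-like polarizable continuum model of acetonitrile came out 7.6 kcal/mol too high.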